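`[CH:4]#[CH:8].N#CC[S:3][OH:2]`

Bonds C4-H2 and C8-S3 have to be made and bond O2-H2 has to be broken in `[CH:4]#[CH:8].N#CC[S:3][OH:2]>>N#CC[S@@:3]([CH:8]=[CH2:4])=[O:2]`. As drawn, from left to right, this step is a syn addition of a sulfenic acid to an alkyne over five centres, giving the vinyl sulfoxide. The alkyne `[CH:4]#[CH:8]` is ethyne, with one hydrogen on each of C4 and C8. The sulfenic acid `N#CC[S:3][OH:2]` carries on S3 a cyanomethyl group and the hydroxyl oxygen O2, which holds H2. H2 passes from O2 to C4, and S3 bonds to C8, the other alkyne carbon. In the product `[CH2:4]=[CH:8][S@@:3](=[O:2])CC#N`, the C4-C8 triple bond has become a double bond; C4 is a methylene end bearing the former H2 and its own hydrogen, and C8 bears its hydrogen and S3. S3 holds three groups: the cyanomethyl carbon, C8 and O2, with the sulfur-oxygen bond drawn double and the sulfur centre drawn with a defined configuration. Gas phase, electronic energies, barriers from the separated molecules; the geometries come from B3LYP-D3(BJ)/def2-SVP. This step's barrier is 15.3 kcal/mol at B3LYP/def2-SVP and 10.4 kcal/mol at B3LYP-D3(BJ)/def2-SVP: it moves by -4.9 kcal/mol. Computed alike, 338 steps of its class show a median move of -6.4 kcal/mol; between -9.1 kcal/mol and -5.1 kcal/mol fall eight of ten moves: this step lies over the upper end of that span. For a next step computed alike, put the B3LYP-D3(BJ)/def2-SVP barrier at the B3LYP/def2-SVP barrier plus the class's median, allowance 2.7 kcal/mol: in the class itself that held for eight of ten or more of the steps. Left as it stands, this step's 15.3 kcal/mol at B3LYP/def2-SVP lies 4.9 kcal/mol from its barrier at B3LYP-D3(BJ)/def2-SVP; once the median is added the distance is 1.5 kcal/mol (the sum: 8.9 kcal/mol): within the allowance; that allowance is the span's longer side from the median: a step can lie beyond the end nearer the median and within the allowance. The 338 steps counted include this step.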